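`CC(=O)O[C:3]1=[CH:7][CH2:5]N(C)[CH2:6]1`

A methyl group sits on the ring nitrogen, which joins the two methylene carbons C5 and C6, and an acetoxy group sits on C3, the alkene carbon bonded to C6: `CC(=O)O[C:3]1=[CH:7][CH2:5]N(C)[CH2:6]1>>CC(=O)O[c:3]1[cH:7][cH:5]n(C)[cH:6]1.[H][H]`. The step drawn here, read from left to right, is a loss of dihydrogen from a five-membered ring (a 1,4-elimination across the ring). The reactant side holds one neutral molecule, a dihydropyrrole that is also an enol acetate. The product side holds two molecules: a pyrrole with the methyl group on its nitrogen and the acetoxy group on a ring carbon, `CC(=O)O[c:3]1[cH:7][cH:5]n(C)[cH:6]1`, and dihydrogen, `[H][H]`. The one bond that forms is H5-H6, which joins a hydrogen of C5 to a hydrogen of C6. The two bonds that break are H5-C5 and C6-H6. Each of C5 and C6 carries two hydrogens in the reactant and one in the pyrrole. The two carbons differ as drawn: C6 is attached to C3, the acetoxy-bearing carbon, whereas C5 is attached to C7, which carries a hydrogen. In a drawing of the pyrrole with localised double bonds, C7-C3 drops to a single bond, while C5-C7 and C3-C6 each rise to a double bond. The geometries, the harmonic frequencies and the energies all come from one level, B3LYP-D3(BJ)/def2-SVP in the gas phase; in this class one molecule becomes two; both reaction energies are taken between the separate, relaxed molecules of the two sides, the reactant side's energy being taken off the product side's; free energies are for ideal gases at 298.15 K, each species at 1 atm. This step's reaction energy is 5.9 kcal/mol in electronic energy and -9.1 kcal/mol in free energy: a correction of -15.0 kcal/mol. -9.2 kcal/mol is the entropy term by itself: splitting one molecule into two trades vibration for translation and rotation; the rest of the correction, -5.8 kcal/mol, is zero-point energy and thermal enthalpy. Whatever the class, over 8,144 computed steps in which one molecule becomes two, the largest with 24 non-hydrogen atoms, the corrections centre on a median of -15.1 kcal/mol, with four in five between -17.1 kcal/mol and -13.3 kcal/mol; where no class is known, take 15.1 kcal/mol off the electronic reaction energy and keep a margin of 2.0 kcal/mol. The margin is too narrow for some kinds of splitting, though, which take off about 18 kcal/mol. For the 210 steps counted in this class alone the correction has a median of -14.7 kcal/mol and spans -15.8 kcal/mol to -14.0 kcal/mol in four cases of five; this step's own correction lies inside that range. On a further step of the class the estimate of the reaction energy in free energy is its electronic reaction energy less 14.7 kcal/mol, give or take 1.1 kcal/mol, that range's farthest reach from its median; it is the correction's spread that the margin measures: how accurate the reaction energy is at this level is another matter. Here the rule by the count of molecules yields -9.2 kcal/mol and the calculation -9.1 kcal/mol: a gap of 0.1 kcal/mol, inside that rule's margin of 2.0 kcal/mol. With the class's median instead, 5.9 kcal/mol less 14.7 kcal/mol makes -8.8 kcal/mol, 0.3 kcal/mol away from the computed -9.1 kcal/mol, inside the class's margin of 1.1 kcal/mol; on this step the rule by the count of molecules is the closer of the two.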